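How far along its path does the saddle point of this step lie, and does that go with the other steps of its kind?

Let us start at the reactant end of the path, before any bond has begun to change. As drawn, the step runs `CC(=O)[C:7]#[N+:3][O-:9].C[C:2](C(F)(F)F)=[CH2:6]>>CC(=O)[C:7]1=[N:3][O:9][C@@:2](C)(C(F)(F)F)[CH2:6]1`. As drawn, from left to right, this step is a 1,3-dipolar cycloaddition of a nitrile oxide to an alkene.

Stay with the left side for a moment. The nitrile oxide offers a chain of three reacting atoms: C7, N3 and O9. C7 is joined to N3 by a triple bond. N3 carries a formal positive charge, and O9, bonded to N3 alone, carries a formal negative charge. Outside this chain, C7 bears an acetyl group: the carbon joined to C7 is a carbonyl carbon that also carries a methyl group. N3 and O9 bear no substituent.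

Now the second partner, the alkene. Its double bond joins C6 and C2. C6 is a methylene end, with two hydrogens and no other group. C2 holds no hydrogen and bears a methyl group and a trifluoromethyl group, whose carbon carries three fluorine atoms.

Next, pair the atoms as the labels pair them. Two bonds form. The new bond C7-C6 joins the nitrile oxide's carbon to the methylene end of the alkene, and the new bond O9-C2 joins its oxygen to the alkene carbon with the two groups. No bond breaks as drawn. C7-N3 drops from a triple to a double bond, and C6-C2 drops to a single bond. N3-O9 is drawn as a single bond on both sides, and the formal charges on N3 and O9 are gone on the right. At the saddle point, C7, N3, O9, C2 and C6 form a ring of five atoms.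

Finally, walk round the product, `CC(=O)[C:7]1=[N:3][O:9][C@@:2](C)(C(F)(F)F)[CH2:6]1`. It is a neutral ring of five atoms, running C7, N3, O9, C2, C6 and back to C7. C7 is double-bonded to N3 and keeps the acetyl group outside the ring. C6 is a ring methylene between C7 and C2. C2 has four different neighbours, namely O9, C6, the methyl group and the trifluoromethyl group, and is drawn with one defined configuration.

Energies are electronic, at B3LYP-D3(BJ)/def2-SVP in the gas phase, counted from the complex of the two partners; how far a bond has come means the share made of its change in Wiberg bond order between the path's two ends. The barrier comes to 11.3 kcal/mol, the reaction energy to -42.4 kcal/mol. The saddle point has C7-C6 at 2.19 Å (bond order 0.27) and O9-C2 at 2.55 Å (bond order 0.14). There the two forming bonds have come 21% of their way on the mean; in its class, 1,461 steps computed alike, the median is 26% and eight of ten lie between 21% and 31%: this step lies at the lower edge of that span, within a point of its end. Halved at the median of their reaction energies, -34.6 kcal/mol, these steps show a median of 24% at the saddle points of the more downhill half and of 29% in the other half: in this class the bonds have come less far at the saddle points of the more downhill steps; this step is of the more downhill half. Its class beside two others computed alike, in the order of their median reaction energies; each gives that median and the median of how far the bonds have come at the saddle points: this step's class, 1,461 steps: -34.6 kcal/mol, 26%; a six-electron ring closure of a dienylketene to a cyclohexa-2,4-dienone, 94 steps: -28.2 kcal/mol, 28%; a [2+2] cycloreversion of a beta-lactam to an alkene and an isocyanate, 34 steps: +13.8 kcal/mol, 66%. On a next step of this step's class allow for 5 points to either side of the class's median: eight of ten or more of its steps lie within that; less far the more downhill that next step is. For steps of this kind the more reliable ωB97M-V/def2-TZVP puts the reaction energy about 10 kcal/mol lower than B3LYP-D3(BJ)/def2-SVP does, which would make it about -52 kcal/mol for this step. At ωB97M-V/def2-TZVP the median reaction energy for this step's class would be about -45 kcal/mol in place of -34.6 kcal/mol.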